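The bonds to make and break can be read straight off the scheme: `C=[C:9]([N:1]=[C:3]=O)[C:7](=O)[OH:8]>>O=[C:7]=[O:8].C=[C:9]1[C:3](=O)[NH:1]1`. Two bonds have to form, C9-C3 and N1-H8, and two have to break, C7-C9 and O8-H8. In the same step C7-O8 rises to a double bond and N1-C3 drops to a single bond.

Put in the terms I use when I draw it: H8 leaves O8 of the carboxylic acid group and ends up on N1. C7 parts from C9 and goes off with its two oxygens as carbon dioxide. C9 takes up C3 of the isocyanate group, and what remains is a ring of three atoms, C9, C3 and N1, with the methylene on C9 and the carbonyl oxygen on C3. At the saddle point the reacting atoms form a ring of six atoms.

The saddle point and the minima on both sides were optimised at B3LYP-D3(BJ)/def2-SVP, in the gas phase. Every other level here is a single point on those structures.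

A barrier in a paper is always a barrier at some level, and that is what I want to keep in view when I read one. How far does this barrier differ from one level to the next? Does a change of basis set along with the method show up in the number? What follows is electronic energy at B3LYP-D3(BJ)/def2-SVP in the gas phase wherever nothing else is named, with each barrier counted from the minimum at the reactant end of the path.

Staying with the same basis set, going from B3LYP-D3(BJ)/def2-SVP to B3LYP/def2-SVP//B3LYP-D3(BJ)/def2-SVP, in electronic energy in the gas phase, moves the barrier, counted from the minimum at the reactant end of the path, by 0.6 kcal/mol, which counts as about the same. With method and basis set both changed, going from B3LYP-D3(BJ)/def2-SVP to M06-2X/def2-TZVP//B3LYP-D3(BJ)/def2-SVP, in electronic energy in the gas phase, moves the barrier, counted from the minimum at the reactant end of the path, by 0.2 kcal/mol, which counts as about the same. The remaining level changes both as well, and here, going from B3LYP-D3(BJ)/def2-SVP to ωB97M-V/def2-TZVP//B3LYP-D3(BJ)/def2-SVP, in electronic energy in the gas phase, raises the barrier, counted from the minimum at the reactant end of the path, by 1.1 kcal/mol.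

Now the barriers themselves, the numbers I copy into a notebook, each with its level written next to it. The calculation starts from a barrier of 83.3 kcal/mol in electronic energy above the minimum at the reactant end of the path at B3LYP-D3(BJ)/def2-SVP in the gas phase. Beside it stands a barrier of 82.7 kcal/mol in electronic energy above the minimum at the reactant end of the path at B3LYP/def2-SVP//B3LYP-D3(BJ)/def2-SVP in the gas phase. Then comes a barrier of 83.5 kcal/mol in electronic energy above the minimum at the reactant end of the path at M06-2X/def2-TZVP//B3LYP-D3(BJ)/def2-SVP in the gas phase. The remaining figure is a barrier of 84.4 kcal/mol in electronic energy above the minimum at the reactant end of the path at ωB97M-V/def2-TZVP//B3LYP-D3(BJ)/def2-SVP in the gas phase.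

Now the other end of the path. How far apart do the two minima lie, level by level? The level of the structures gives a reaction energy in electronic energy between the minima at the two ends of the path at B3LYP-D3(BJ)/def2-SVP in the gas phase that comes to 33.8 kcal/mol. Next stands a reaction energy in electronic energy between the minima at the two ends of the path at B3LYP/def2-SVP//B3LYP-D3(BJ)/def2-SVP in the gas phase that comes to 32.8 kcal/mol. Then comes a reaction energy in electronic energy between the minima at the two ends of the path at M06-2X/def2-TZVP//B3LYP-D3(BJ)/def2-SVP in the gas phase that comes to 31.3 kcal/mol. The series closes with a reaction energy in electronic energy between the minima at the two ends of the path at ωB97M-V/def2-TZVP//B3LYP-D3(BJ)/def2-SVP in the gas phase that comes to 31.2 kcal/mol.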